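`C[Si](C)(C)O[C:5](=[CH2:7])[O:6][CH2:3]/[CH:9]=[CH:4]/C=O`

A trimethylsilyloxy group sits on C5, which also carries O6 and the methylene end C7. O6 is bonded to the methylene carbon C3, C3 to C9, and C9 is double-bonded to C4, which bears an aldehyde group. The step as drawn is `C[Si](C)(C)O[C:5](=[CH2:7])[O:6][CH2:3]/[CH:9]=[CH:4]/C=O>>C[Si](C)(C)O[C:5]([CH2:7][C@H:4](C=O)[CH:9]=[CH2:3])=[O:6]`. The step drawn here, read from left to right, is a Claisen-type [3,3]-sigmatropic rearrangement of an allyl vinyl or allyl aryl ether, sulfide or amine. C7-C4 forms and O6-C3 breaks. C5-O6 rises to a double bond and C3-C9 rises to a double bond, while C7-C5 drops to a single bond and C9-C4 drops to a single bond. At the transition state these reacting atoms form a ring of six atoms, arranged as a boat.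

From these structures one would expect the silyloxy group to make C7 strongly nucleophilic, but the forecaster was mistaken in expecting the aldehyde to make C4 electrophilic: the electrophilic end of that double bond is the β carbon, C9. The forecaster reasoned that this supposed pairing across the forming bond should lower the barrier. It thought that the boat arrangement would cost something in return. Still taking C4 as electrophilic, the forecaster expected C7-C4 to change before O6-C3, since both activations were judged strong. On that mistaken premise, the transition state should then look like an incipient conjugate addition (a true one would occur at C9), with O6-C3 only starting to lengthen. The forecaster judged the overall reaction to be strongly exothermic, and it concluded that the transition state would be central. It reasoned that the path would run in a single concerted stage through one transition state with no intermediate.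

Turning to the calculation, the setting, unless another is named: electronic energy, B3LYP-D3(BJ)/def2-SVP, the gas phase, with a barrier measured from the minimum at the reactant end of the path. By bond order is meant the Wiberg bond order in the IAO basis. The atoms to watch along the path are C7, C4, O6 and C3. The point at 1% of the stretch of the path in which the bonds change has an electronic energy at B3LYP-D3(BJ)/def2-SVP in the gas phase of 12.1 kcal/mol above the minimum at the reactant end of the path, with 2.85 Å for C7-C4 (bond order 0.03), 1.48 Å for O6-C3 (0.87).

Where does the transition state lie? The transition state lies at 35% of the stretch of the path in which the bonds change. As to its position by bond order, the blind forecast that the transition state would be central does not hold: early or late is judged here by the bond orders: on average the two forming and breaking bonds have come 36% of their way at the transition state (early under 40%, late over 60%), which makes it early; the place on the way, in per cent of the stretch, is a second measure.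

Do C7-C4 and O6-C3 change in step or one after the other? The blind forecast that C7-C4 would change before O6-C3 along the path does not hold: along the path O6-C3 changes before C7-C4. O6-C3 is half changed at 34% of the stretch of the path in which the bonds change, and C7-C4 is half changed at 57% of that stretch.

How many stages does the path have? The blind forecast that the path would run in one stage holds: the path runs in one stage.

How high is the saddle point? The calculation gives a barrier of 27.9 kcal/mol at ωB97M-V/def2-TZVP//B3LYP-D3(BJ)/def2-SVP in the gas phase, in electronic energy, above the minimum at the reactant end of the path. The path itself has a barrier of 21.8 kcal/mol at B3LYP-D3(BJ)/def2-SVP in the gas phase, in electronic energy, above the minimum at the reactant end of the path. The blind forecast of 24.0 kcal/mol for the barrier in electronic energy above the minimum at the reactant end of the path at B3LYP-D3(BJ)/def2-SVP in the gas phase was 2.2 kcal/mol too high.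

Then C7-C4 and O6-C3 come into view again. The point at 99% of the stretch of the path in which the bonds change has an electronic energy at B3LYP-D3(BJ)/def2-SVP in the gas phase of 14.5 kcal/mol below the minimum at the reactant end of the path, with 1.64 Å for C7-C4 (bond order 0.90), 2.54 Å for O6-C3 (0.02). The point at 99% of that stretch is not the path's end: its energy stands 15.9 kcal/mol above the minimum at the product end of the path. The step has a reaction energy of -30.4 kcal/mol at B3LYP-D3(BJ)/def2-SVP in the gas phase, in electronic energy, between the minima at the two ends of the path.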